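The bonds to be made and broken come first, and I read them off the drawing: `C[C:2]1(C)[CH:4]=[CH:9][C:3](c2ccc([N+](=O)[O-])cc2)=[CH:7][S:8]1>>C[C:2](C)=[CH:4]/[CH:9]=[C:3](/c1ccc([N+](=O)[O-])cc1)[CH:7]=[S:8]`. S8-C2 is the bond that breaks. No two atoms that stand unbonded on the left are bonded on the right. No hydrogen moves either.

The left-hand molecule holds a six-membered ring with one sulfur in it. Going round that ring, I pass S8, C2, C4, C9, C3 and C7, and then I am back at S8. C2 carries two methyl groups on both sides of the arrow. C3 carries the nitrophenyl ring on both sides, and that ring is the same in each drawing. On the left, C2 has four single bonds: to S8, to C4 and to the two methyl carbons. On the right, S8 is bonded to C7 alone. The right-hand molecule is an open chain that runs C2, C4, C9, C3, C7, S8.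

Now I go through the remaining bonds one at a time. S8-C7 rises to a double bond. C2-C4 rises to a double bond. C9-C3 rises to a double bond. C4-C9 drops to a single bond. C3-C7 drops to a single bond.

As drawn, from left to right, this step is a six-electron ring opening of a 2H-thiopyran, in which the bond from sulfur to the saturated ring carbon breaks, to an open-chain thiocarbonyl compound with a cis middle double bond.

C2 and S8 are the two atoms I follow from here on. For the path I turn to the calculation, and I fix its terms now. Unless something else is named, an energy here is an electronic energy at B3LYP-D3(BJ)/def2-SVP in the gas phase, and a barrier is counted from the minimum at the reactant end of the path. The bond orders are of Wiberg's kind, in the IAO basis.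

The bond to watch is S8-C2. At 23% of the stretch of the path in which the bonds change the electronic energy at B3LYP-D3(BJ)/def2-SVP in the gas phase is 13.2 kcal/mol above the minimum at the reactant end of the path, with S8-C2 at 2.20 Å (bond order 0.78).

Where on the stretch is S8-C2 midway through its change? S8-C2 reaches half of its change at 51% of the stretch of the path in which the bonds change.

Where does the transition state lie? The transition state lies at 74% of that stretch. And what does S8-C2 look like there? At 74% of the stretch of the path in which the bonds change the electronic energy at B3LYP-D3(BJ)/def2-SVP in the gas phase is 23.8 kcal/mol above the minimum at the reactant end of the path, with S8-C2 at 2.71 Å (bond order 0.23).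

How high is that barrier? The calculation gives a barrier in electronic energy above the minimum at the reactant end of the path at B3LYP-D3(BJ)/def2-SVP in the gas phase that comes to 23.8 kcal/mol, and beside it stands a barrier in electronic energy above the minimum at the reactant end of the path at ωB97M-V/def2-TZVP//B3LYP-D3(BJ)/def2-SVP in the gas phase that comes to 31.8 kcal/mol.

How far has the bond change come at that point? Judged by how far the bond change has come at the transition state, 79% (under 40% early, over 60% late), the transition state is late; the per cent of the stretch says where it lies on the way, which is another measure. I note the overall form of the path as well: the path runs in one stage.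

I go back to S8-C2 and carry on along the path. At 99% of the stretch of the path in which the bonds change the electronic energy at B3LYP-D3(BJ)/def2-SVP in the gas phase is 22.9 kcal/mol above the minimum at the reactant end of the path, with S8-C2 at 2.93 Å (bond order 0.09). At 99% of that stretch the path is not yet at its end: the energy there lies 2.5 kcal/mol above the minimum at the product end of the path. The step carries a reaction energy of 20.4 kcal/mol in electronic energy between the minima at the two ends of the path at B3LYP-D3(BJ)/def2-SVP in the gas phase.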